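Look at this step with me: `C[C:9]#[C:6]C.Fc1ccccc1[S:1][OH:2]>>C/[CH:9]=[C:6](\C)[S@@:1](c1ccccc1F)=[O:2]`. Seeing only these structures, the forecaster thought that the sulfur end of the acid would attack one alkyne carbon while the hydroxyl proton would go to the other.

The step drawn here, read from left to right, is a syn addition of a sulfenic acid to an alkyne over five centres, giving the vinyl sulfoxide.

Partner A is `C[C:9]#[C:6]C`, which bears C6 and C9, and partner B is `[OH:2][S:1]c1ccccc1F`, which bears S1, O2 and H2.

What can you read off the drawing? C6 and C9 are joined by a triple bond, and each carries a methyl group. S1 is bonded to the fluorinated ring and to O2, and O2 carries H2. In the product, C6 is bonded to S1, C9 carries the former H2, the two carbons are joined by a double bond, and S1-O2 has gone from a single to a double bond. So two bonds form, C6-S1 and C9-H2, and one breaks, O2-H2.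

What about the lengths at the saddle point? The forecaster argued that C6-S1 would still be long there, since a large atom like sulfur should make stretched bonds. It expected H2 to sit about midway between O2 and C9, with O2-H2 already stretched.

And the shape as a whole? The forecaster pictured the alkyne partly bent toward its product geometry, and it concluded that the transition state should lie centrally between the two ends.

How high should the climb be? The forecaster judged that this step should go near room temperature or with gentle heating. From that it inferred a barrier above the complex of the two partners.

Now you can open the calculation. What moves at the saddle point? The optimised structure carries a single imaginary frequency of 1169i cm-1. C9-H2 makes up 50% of the stretching of the three forming and breaking bonds in the imaginary mode, and O2-H2 makes up 50% of the stretching of the three forming and breaking bonds in the imaginary mode. C6-S1 makes up 0% of the stretching of the three forming and breaking bonds in the imaginary mode.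

Take the carbon-sulfur contact next. The optimised structure has C6-S1 measuring 2.46 Å at the transition state, against C6-S1 measuring 1.84 Å at the product end of the path. The blind forecast of 2.35 Å for C6-S1 at the transition state was 0.11 Å too short, which counts as a hit.

Turn now to the new bond on the proton. Here the saddle point has C9-H2 measuring 1.37 Å, against C9-H2 measuring 1.10 Å at the product end of the path. The blind forecast of 1.45 Å for C9-H2 at the transition state was 0.08 Å too long, which counts as a hit.

And the bond that breaks? The path opens with O2-H2 measuring 0.98 Å at the reactant end of the path, and the saddle point has O2-H2 measuring 1.23 Å at the transition state.

Lengths alone leave you asking how far each bond has come, so let us use bond orders. By bond order is meant the Wiberg bond order in the IAO basis, by charge the IAO charge, at B3LYP-D3(BJ)/def2-SVP. The two new bonds show a C9-H2 bond order of 0.42 at the transition state and a C6-S1 bond order of 0.32. The bond that breaks keeps an O2-H2 bond order of 0.45, and the link between the alkyne carbons has a C9-C6 bond order of 2.29.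

Now read those orders as a share of the road. C9-H2 has covered 44% of the way to its product bond order, and C6-S1 has covered 38% of the way to its product bond order. O2-H2 has covered 45% of the way to its product bond order. At the transition state, O2-H2 and C9-H2 are about equally far along, and along the path O2-H2 and C9-H2 change together. On average the three forming and breaking bonds stand at 42% of their change in bond order at the transition state. The blind forecast that the transition state would be central holds: the transition state is central.

Where has the charge gone? Compare each atom with its own start. S1 carries 0.42 e on S1 at the reactant end of the path and then 0.63 e on S1 at the transition state. C9 carries -0.08 e on C9 at the reactant end of the path and then -0.18 e on C9 at the transition state. Counted by whole molecules, partner A has taken up 0.05 e of charge at the transition state, and partner B has given up 0.05 e of charge at the transition state.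

Which pair of frontier orbitals should you look at? The gap from the HOMO of partner B to the LUMO of partner A at B3LYP-D3(BJ)/def2-SVP, 7.6 eV, is larger than the gap from the HOMO of partner A to the LUMO of partner B at B3LYP-D3(BJ)/def2-SVP, 6.1 eV.

That leaves the energies. Unless something else is named, an energy here is an electronic energy at ωB97M-V/def2-TZVP on geometries from B3LYP-D3(BJ)/def2-SVP in the gas phase, and a barrier is counted from the complex of the two partners. The step as a whole has a reaction energy in electronic energy between the minima at the two ends of the path at ωB97M-V/def2-TZVP//B3LYP-D3(BJ)/def2-SVP in the gas phase that comes to -17.6 kcal/mol.

What does it cost to bring each molecule into shape for the saddle point? Partner A needs 18.8 kcal/mol of electronic energy to distort partner A into its transition-state shape at B3LYP-D3(BJ)/def2-SVP in the gas phase. Partner B needs 26.8 kcal/mol of electronic energy to distort partner B into its transition-state shape at B3LYP-D3(BJ)/def2-SVP in the gas phase. Against these stands an electronic interaction energy of -36.0 kcal/mol between the two distorted partners at the transition state at B3LYP-D3(BJ)/def2-SVP in the gas phase.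

Now for the climb itself. The first figure is a 9.5 kcal/mol barrier in electronic energy above the separated molecules at B3LYP-D3(BJ)/def2-SVP in the gas phase. The final figure is a 24.5 kcal/mol barrier in electronic energy above the complex of the two partners at ωB97M-V/def2-TZVP//B3LYP-D3(BJ)/def2-SVP in the gas phase. The blind forecast of 23.0 kcal/mol for the barrier in electronic energy above the complex of the two partners at ωB97M-V/def2-TZVP//B3LYP-D3(BJ)/def2-SVP in the gas phase was 1.5 kcal/mol too low, which counts as a hit.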